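Two bonds are at stake in `[H]/N=[C:7](\N)[C:3](=[O:9])[CH:6]=[C:2](N)N>>[H]/N=[C:7](\N)[C:2](N)(N)[CH:6]=[C:3]=[O:9]`: C7-C2 forms and C3-C7 breaks. C7 is the carbon with two nitrogens, one of them doubly bonded. In the reactant it stands on the carbonyl carbon C3, and in the product it stands on C2, which carries two amino groups on both sides of the arrow. So the group around C7 passes from one end of the three-carbon chain C3, C6, C2 to the other end. The chain itself changes in the same step: C3-C6 rises to a double bond and C2-C6 drops to a single bond. C2 ends with four single bonds, to C7, C6 and its two nitrogens. C3, which held three neighbours, keeps two, C6 and O9, each joined to it by a double bond. At the saddle point, four of the five labelled atoms form a ring, and C3-O9, a bond that is drawn double on both sides and changes only in its computed order, lies outside it.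

The saddle point and the minima on both sides were optimised at B3LYP-D3(BJ)/def2-SVP, and every other level is a single point on those structures. How high is the barrier to this shift at the level of the optimisation? How far does that number differ from level to level, and what becomes of the reaction energy? For the energies, the level is B3LYP-D3(BJ)/def2-SVP in the gas phase and the energies are given in electronic energy, unless something else is named; a barrier is counted from the minimum at the reactant end of the path. The calculation places the step at a 70.1 kcal/mol barrier in electronic energy above the minimum at the reactant end of the path at B3LYP-D3(BJ)/def2-SVP in the gas phase. Beside that barrier stands a reaction energy of 35.7 kcal/mol in electronic energy between the minima at the two ends of the path at B3LYP-D3(BJ)/def2-SVP in the gas phase.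

The levels can be taken in the order their names suggest. The next one keeps the same basis set and leaves out the dispersion term. Computed this way, the step has a 71.8 kcal/mol barrier in electronic energy above the minimum at the reactant end of the path at B3LYP/def2-SVP//B3LYP-D3(BJ)/def2-SVP in the gas phase. With it comes a reaction energy of 37.2 kcal/mol in electronic energy between the minima at the two ends of the path at B3LYP/def2-SVP//B3LYP-D3(BJ)/def2-SVP in the gas phase. In electronic energy in the gas phase, the change from B3LYP-D3(BJ)/def2-SVP to B3LYP/def2-SVP//B3LYP-D3(BJ)/def2-SVP raises the barrier, counted from the minimum at the reactant end of the path, by 1.7 kcal/mol.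

The remaining two levels share a second basis set, and each has a functional of its own. The first of the pair gives a 69.9 kcal/mol barrier in electronic energy above the minimum at the reactant end of the path at M06-2X/def2-TZVP//B3LYP-D3(BJ)/def2-SVP in the gas phase. Its companion figure is a reaction energy of 26.9 kcal/mol in electronic energy between the minima at the two ends of the path at M06-2X/def2-TZVP//B3LYP-D3(BJ)/def2-SVP in the gas phase. In electronic energy in the gas phase, the change from B3LYP-D3(BJ)/def2-SVP to M06-2X/def2-TZVP//B3LYP-D3(BJ)/def2-SVP moves the barrier, counted from the minimum at the reactant end of the path, by 0.3 kcal/mol, which counts as about the same.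

The last level gives the step a 68.8 kcal/mol barrier in electronic energy above the minimum at the reactant end of the path at ωB97M-V/def2-TZVP//B3LYP-D3(BJ)/def2-SVP in the gas phase. Next to it stands a reaction energy of 26.3 kcal/mol in electronic energy between the minima at the two ends of the path at ωB97M-V/def2-TZVP//B3LYP-D3(BJ)/def2-SVP in the gas phase. In electronic energy in the gas phase, the change from B3LYP-D3(BJ)/def2-SVP to ωB97M-V/def2-TZVP//B3LYP-D3(BJ)/def2-SVP lowers the barrier, counted from the minimum at the reactant end of the path, by 1.4 kcal/mol.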